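`COC(=O)C[N+:1](=[CH2:2])[O-:9].COC(=O)C[C:5]#[CH:3]`

When the group on N1 is exchanged, which other quantity of the reaction changes along with its barrier? The reaction joins two molecules into one ring, drawn here for the (methoxycarbonyl)methyl member: `COC(=O)C[N+:1](=[CH2:2])[O-:9].COC(=O)C[C:5]#[CH:3]>>COC(=O)C[N:1]1[CH2:2][C:5](CC(=O)OC)=[CH:3][O:9]1`. Its partners are `[CH2:2]=[N+:1]([O-:9])CC(=O)OC`, in which the positively charged N1 carries a double bond to the methylene carbon C2 and a single bond to the negatively charged O9, and `[CH:3]#[C:5]CC(=O)OC`, in which a triple bond joins C5 and C3 and C5 bears a methylene group with a methyl ester. Two bonds form, C2-C5 and O9-C3, each at one end of that triple bond. The reacting atoms form a ring of five atoms at the transition state, in the sequence N1, C2, C5, C3, O9. In the drawn product `COC(=O)C[C:5]1=[CH:3][O:9][N:1](CC(=O)OC)[CH2:2]1`, C2-N1 drops to a single bond and C5-C3 drops to a double bond. The partner with the triple bond is the same in all four members.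

What varies sits on N1 itself, and N1 is bonded to both C2 and O9, the two atoms of that partner that take up a new bond. In `[CH2:2]=[N+:1]([O-:9])CC` and `[CH2:2]=[N+:1]([O-:9])CC(=O)OC` a methylene carbon stands on N1: the ethyl group ends in a methyl group, the (methoxycarbonyl)methyl group in an ester group. In `[CH2:2]=[N+:1]([O-:9])C1CC1` and `[CH2:2]=[N+:1]([O-:9])c1ccccc1` a ring carbon stands on N1, of the three-membered ring of cyclopropyl and of the six-membered ring of phenyl. How high is the barrier in each of the four, and do these two pairs show in it?

Unless something else is named, an energy here is an electronic energy at ωB97M-V/def2-TZVP on geometries from B3LYP-D3(BJ)/def2-SVP in the gas phase and a barrier is counted from the separated molecules. The calculation places the members as follows, in rising order of the barrier in electronic energy above the separated molecules at ωB97M-V/def2-TZVP//B3LYP-D3(BJ)/def2-SVP in the gas phase: the phenyl member, 8.1 kcal/mol; the (methoxycarbonyl)methyl member, 9.6 kcal/mol; the ethyl member, 11.4 kcal/mol; the cyclopropyl member, 12.9 kcal/mol. The series covers a range of 4.8 kcal/mol between the lowest and the highest value of the barrier in electronic energy above the separated molecules at ωB97M-V/def2-TZVP//B3LYP-D3(BJ)/def2-SVP in the gas phase in the series.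

Which quantity changes with these values, member by member? One candidate is the energy of the step as a whole: in rising order of the reaction energy in electronic energy between the separate, relaxed molecules of the two sides at ωB97M-V/def2-TZVP//B3LYP-D3(BJ)/def2-SVP in the gas phase: the (methoxycarbonyl)methyl member, -55.5 kcal/mol; the phenyl member, -54.2 kcal/mol; the cyclopropyl member, -52.6 kcal/mol, and the ethyl member, -52.0 kcal/mol, about the same. Does the reaction energy go along with the barrier here? Among the four members, in four of the five pairs that differ in both, the lower barrier in electronic energy above the separated molecules at ωB97M-V/def2-TZVP//B3LYP-D3(BJ)/def2-SVP in the gas phase goes with the lower reaction energy between the separate, relaxed molecules of the two sides, in the other one with the higher; in one further pair the barrier differs though the reaction energy does not. Another candidate is a length at the saddle point: in rising order of the length of C2-C5 at the transition state: the cyclopropyl member, 2.14 Å; the ethyl member, 2.19 Å, and the phenyl member, 2.19 Å, about the same; the (methoxycarbonyl)methyl member, 2.23 Å. Does that distance go along with the barrier here? Among the four members, in four of the five pairs that differ in both, the lower barrier in electronic energy above the separated molecules at ωB97M-V/def2-TZVP//B3LYP-D3(BJ)/def2-SVP in the gas phase goes with the longer C2-C5 distance at the transition state, in the other one with the shorter; in one further pair the barrier differs though that distance does not. The other new bond has distances of its own. The optimised structures have an O9-C3 distance of 2.11 Å at the transition state of the cyclopropyl member and an O9-C3 distance of 2.10 Å at the transition state of the ethyl member. Beside these stand an O9-C3 distance of 2.13 Å at the transition state of the (methoxycarbonyl)methyl member and an O9-C3 distance of 2.15 Å at the transition state of the phenyl member.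

By bond order is meant the Wiberg bond order in the IAO basis, at B3LYP-D3(BJ)/def2-SVP. How far has each new bond come at the saddle point? The transition state is early in all four members. With a ring carbon on N1, C2-C5 has made 37% of its change in bond order at the transition state of the cyclopropyl member, and O9-C3 has made 30% of its change in bond order. The phenyl group offers a ring carbon as well: C2-C5 has made 33% of its change in bond order at the transition state of the phenyl member, and O9-C3 has made 28% of its change in bond order. With a methylene carbon on N1, C2-C5 has made 34% of its change in bond order at the transition state of the ethyl member, and O9-C3 has made 30% of its change in bond order. At the transition state of the ethyl member, C2-C5 and O9-C3 are about equally far along. The ester-bearing group gives a parallel pair of values: C2-C5 has made 32% of its change in bond order at the transition state of the (methoxycarbonyl)methyl member, and O9-C3 has made 29% of its change in bond order. C2-C5 and O9-C3 are about equally far along at the transition state of the (methoxycarbonyl)methyl member.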